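Start with what the drawing shows. The nucleophile `CC[S-:8]` is an ethyl chain ending in a sulfur, S8, that carries a negative charge. Its partner `C[CH:9](C)[S+:7](C)C` has a positively charged sulfur, S7, bearing two methyl groups and an isopropyl group. The carbon of interest, C9, is the middle carbon of that isopropyl group: it carries two methyl groups, one hydrogen and S7. In the step S8-C9 forms and C9-S7 breaks, which gives the thioether `CCSC(C)C` and sets free `CSC`. An anion and a cation go in, and two neutral molecules come out.

From the structures alone, the forecaster reasoned that a soft, polarizable thiolate should pair well with a soft carbon centre. It reasoned that the sulfonium group should leave easily, since the departing fragment would carry no charge. The two methyl groups on C9 were expected to hamper the backside approach and to add to the cost compared with attack at a methyl carbon. The forecaster argued that a polar medium would stabilise both separated ions, so that a real barrier should appear. For the reaction energy, the forecaster thought that the new carbon-sulfur bond and the loss of the charges should leave the products clearly below the reactants.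

How high is the climb, then? A convention comes before any value: unless something else is named, an energy here is an electronic energy at ωB97M-V/def2-TZVP on geometries from B3LYP-D3(BJ)/ma-def2-SVP (with p functions on hydrogen) in a conductor-like polarizable continuum model of acetonitrile, and a barrier is counted from the separated molecules; the geometries were optimised in that medium too. For the passage over the saddle point the calculation gives a barrier of 16.0 kcal/mol in electronic energy above the separated molecules at ωB97M-V/def2-TZVP//B3LYP-D3(BJ)/ma-def2-SVP (with p functions on hydrogen) in a conductor-like polarizable continuum model of acetonitrile. On the height of that climb, the blind forecast of 17.0 kcal/mol for the barrier in electronic energy above the separated molecules at ωB97M-V/def2-TZVP//B3LYP-D3(BJ)/ma-def2-SVP (with p functions on hydrogen) in a conductor-like polarizable continuum model of acetonitrile lies 1.0 kcal/mol over the calculated value and counts as a hit. The products are reached with a reaction energy of -31.1 kcal/mol in electronic energy between the separate, relaxed molecules of the two sides at ωB97M-V/def2-TZVP//B3LYP-D3(BJ)/ma-def2-SVP (with p functions on hydrogen) in a conductor-like polarizable continuum model of acetonitrile. The blind forecast of -28.0 kcal/mol for the reaction energy in electronic energy between the separate, relaxed molecules of the two sides at ωB97M-V/def2-TZVP//B3LYP-D3(BJ)/ma-def2-SVP (with p functions on hydrogen) in a conductor-like polarizable continuum model of acetonitrile lies 3.1 kcal/mol over the calculated value. The same saddle point can be quoted with other values when only the method changes: with the saddle point and the minima on both sides kept as optimised at B3LYP-D3(BJ)/ma-def2-SVP (with p functions on hydrogen), the barrier in electronic energy above the separated molecules in a conductor-like polarizable continuum model of acetonitrile comes to 10.2 kcal/mol at B3LYP-D3(BJ)/ma-def2-SVP (with p functions on hydrogen), 15.6 kcal/mol at M06-2X/def2-TZVP, 13.5 kcal/mol at PBE0-D3(BJ)/def2-TZVP, 17.2 kcal/mol at ωB97X-D/def2-TZVP and 16.0 kcal/mol at ωB97M-V/def2-TZVP.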